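Start with the drawing: `[cH:1]1[cH:8][n:6][n:5][cH:9][n:10]1.CC/[CH:2]=[CH:4]/C>>CC[C@@H:2]1[C@H:9]2[N:5]=[N:6][C@H:8]([CH:1]=[N:10]2)[C@H:4]1C`. On the alkene, C2 carries an ethyl group and C4 a methyl group, and each also keeps one hydrogen. In the azine, C8 sits between C1 and N6, while C9 sits between N5 and N10, and both carbons carry a hydrogen. Two bonds form, C8-C4 and C9-C2. C4-C2 drops to a single bond, N6-N5 rises to a double bond, and C1-N10 gains double-bond character. In the product, N5 and N6 link C9 to C8 along one bridge, and N10 and C1 link them along the other.

The step drawn here, read from left to right, is a Diels-Alder reaction of an azine with an alkene.

The forecaster reasoned that the electron-poor ring should pair reasonably with an electron-rich alkene, but it judged two alkyl groups to be mild donors. It expected the ring's lost stabilization to push the barrier up further. The forecaster argued that trading two pi bonds for two new single bonds should release energy. It expected the reaction energy to stay negative, with the lost ring stabilization and the bridged product eating into it.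

Now, what does "the barrier" mean here? The level is ωB97M-V/def2-TZVP//B3LYP-D3(BJ)/def2-SVP in the gas phase, the energies are given in electronic energy and a barrier is counted from the separated molecules, unless something else is named. The calculation arrives at a barrier that comes to 20.2 kcal/mol in electronic energy above the separated molecules at ωB97M-V/def2-TZVP//B3LYP-D3(BJ)/def2-SVP in the gas phase. The blind forecast of 28.0 kcal/mol for the barrier in electronic energy above the separated molecules at ωB97M-V/def2-TZVP//B3LYP-D3(BJ)/def2-SVP in the gas phase was 7.8 kcal/mol too high.

The count can also start from the complex, the minimum at the reactant end of the path. From that minimum the climb is a barrier that comes to 25.0 kcal/mol in electronic energy above the complex of the two partners at ωB97M-V/def2-TZVP//B3LYP-D3(BJ)/def2-SVP in the gas phase. Next, the distance between the two zeros at the level of the geometries. Counted from the complex of the two partners the barrier in electronic energy at B3LYP-D3(BJ)/def2-SVP in the gas phase is 6.7 kcal/mol higher than counted from the separated molecules. One caution: in a basis of this size each partner borrows the other's basis functions once the two are close, which lowers the complex and the transition state by a few kcal/mol against the separated molecules (basis-set superposition).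

Now the level of theory, with the structures left as they are. Level after level on the same structures (the saddle point and the minima on both sides, from B3LYP-D3(BJ)/def2-SVP), the barrier in electronic energy above the separated molecules in the gas phase reads 16.4 kcal/mol at B3LYP-D3(BJ)/def2-SVP, 15.8 kcal/mol at B3LYP-D3(BJ)/6-31G(d), 17.0 kcal/mol at M06-2X/6-311+G(d,p), 20.2 kcal/mol at ωB97X-D/6-311+G(d,p) and 20.2 kcal/mol at ωB97M-V/def2-TZVP. Note each one pair by pair against the level of the geometries. Set against B3LYP-D3(BJ)/def2-SVP, B3LYP-D3(BJ)/6-31G(d)//B3LYP-D3(BJ)/def2-SVP moves the barrier, counted from the separated molecules, by 0.6 kcal/mol: the two values count as about the same; both barriers are in electronic energy in the gas phase. Likewise, set against B3LYP-D3(BJ)/def2-SVP, M06-2X/6-311+G(d,p)//B3LYP-D3(BJ)/def2-SVP moves the barrier, counted from the separated molecules, by 0.6 kcal/mol: the two values count as about the same; both barriers are in electronic energy in the gas phase. For the third pair, set against B3LYP-D3(BJ)/def2-SVP, ωB97X-D/6-311+G(d,p)//B3LYP-D3(BJ)/def2-SVP raises the barrier, counted from the separated molecules, by 3.8 kcal/mol; both barriers are in electronic energy in the gas phase.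

Solvent models come last, two for each of two solvents. Going from the gas phase to a conductor-like polarizable continuum model of acetonitrile at B3LYP-D3(BJ)/def2-SVP, in electronic energy, moves the barrier, counted from the separated molecules, by 0.3 kcal/mol: the two values count as about the same. With the second model, going from the gas phase to the SMD (solvation model based on density) continuum model of acetonitrile at B3LYP-D3(BJ)/def2-SVP, in electronic energy, raises the barrier, counted from the separated molecules, by 1.2 kcal/mol. Then the other solvent: going from the gas phase to a conductor-like polarizable continuum model of toluene at B3LYP-D3(BJ)/def2-SVP, in electronic energy, moves the barrier, counted from the separated molecules, by 0.1 kcal/mol: the two values count as about the same. Its second model completes the set: going from the gas phase to the SMD (solvation model based on density) continuum model of toluene at B3LYP-D3(BJ)/def2-SVP, in electronic energy, raises the barrier, counted from the separated molecules, by 2.3 kcal/mol.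

Where does the step lead? The path ends with a reaction energy of -14.3 kcal/mol in electronic energy between the minima at the two ends of the path at ωB97M-V/def2-TZVP//B3LYP-D3(BJ)/def2-SVP in the gas phase. The geometry's level has a reaction energy of -8.5 kcal/mol in electronic energy between the minima at the two ends of the path at B3LYP-D3(BJ)/def2-SVP in the gas phase. The separated sides show a reaction energy of -19.1 kcal/mol in electronic energy between the separate, relaxed molecules of the two sides at ωB97M-V/def2-TZVP//B3LYP-D3(BJ)/def2-SVP in the gas phase. The blind forecast of -10.0 kcal/mol for the reaction energy in electronic energy between the separate, relaxed molecules of the two sides at ωB97M-V/def2-TZVP//B3LYP-D3(BJ)/def2-SVP in the gas phase was 9.1 kcal/mol too high.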